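I take the step as drawn: `O=C1C[C@@H](Cc2ccccc2)C(=O)N1OS(=O)(=O)/[CH:8]=[CH:4]/c1ccccc1.o1[cH:6][cH:7][cH:5][cH:9]1>>O=C1C[C@@H](Cc2ccccc2)C(=O)N1OS(=O)(=O)[C@@H:8]1[C@@H:4](c2ccccc2)[C@@H:6]2O[C@H:9]1[CH:5]=[CH:7]2`. I begin with the bonds. C4-C6 has to form. C8-C9 has to form. C8-C4 turns into a single bond. C6-C7 and C5-C9 drop to single bonds, and C7-C5 becomes double. In the product C4, C6, C7, C5, C9 and C8 make one new ring, and the furan oxygen bridges C6 and C9.

In kind, the step is a Diels-Alder reaction.

Now the neighbours. C4 carries the phenyl group. C8 carries the sulfonyl group, and an oxygen of that group is bonded to the imide nitrogen. The imide ring carries a benzyl group. On the furan side, C6 and C9 each carry one hydrogen and the ring oxygen. The two alkene carbons differ, then, and that gives me my question. Do the two new bonds have one length at the transition state, or does one of them stand shorter? Behind both energies and geometries stands OrbMol v2, a neural network potential. The potential mimics ωB97M-V/def2-TZVPD. Energies and geometries both include a correction from a small network taught on related steps at the potential's target DFT level.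

I find that C4-C6 in the transition structure, 2.09 Å, is shorter than C8-C9, 2.14 Å. In the product I read C4-C6 at 1.57 Å at the path's product end and C8-C9 at 1.56 Å at the end of the path.

Next I want to see how far each bond has changed. Bond orders (Wiberg) and charges are those of GFN2-xTB. The new bonds show a C4-C6 bond order of 0.37 at the saddle and a C8-C9 bond order of 0.35. The alkene bond has a C8-C4 bond order of 1.43. Around the furan ring I read a C6-C7 bond order of 1.29, a C7-C5 bond order of 1.56 and a C5-C9 bond order of 1.30.

Which partner gives electrons? The furan has given up electron density at the transition state, and the substrate has taken up electron density at the transition state.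

Now I turn to the energies, and I fix the setting: gas-phase electronic energy, with barriers counted from the separate molecules. How high does the barrier lie? The computation yields a 17.5 kcal/mol barrier. One question remains: where does the step land? The step closes with a reaction energy that comes to -12.3 kcal/mol, between the separate, relaxed molecules of both sides. One initial conformer lies behind the barrier. The sulfonyl group on the alkene lies away from the diene (exo), and the other approach is not told here.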